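`[CH2:3]1[C@H:1]([NH:5]C(CNC(c2cccc(c2)C(F)(F)F)=O)=O)[C@@H:7]([NH:6]C(=O)c2ccc(SC)cc2)[CH2:9][CH2:2][C@H:8]1[NH2:4]`

I start with the carbon ring, C7-C9-C2-C8-C3-C1. That ring is the part that moves. Here is the whole molecule. `[CH2:3]1[C@H:1]([NH:5]C(CNC(c2cccc(c2)C(F)(F)F)=O)=O)[C@@H:7]([NH:6]C(=O)c2ccc(SC)cc2)[CH2:9][CH2:2][C@H:8]1[NH2:4]` I keep my eye on the ring and treat the rest as arms. The step is a cyclohexane ring leaving its chair. Nitrogens hang on the ring at C7, C1 and C8. N6 carries an amide to a benzene ring with a methylthio group. N5 carries a chain of amides ending in a benzene ring with a trifluoromethyl group. N4 is a free amine. N6 on C7 is equatorial, N4 on C8 is axial and N5 on C1 is equatorial in the starting chair. The path starts from this chair, which need not be the lower one. The numbers I use have a single source. The source of both energies and geometries is a neural network potential, OrbMol v2.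

The forecaster took the bare ring as the baseline and asked how the substituents would shift its crest and its end state. N6 on C7 and N5 on C1 were neighbours and trans, and the forecaster saw their amide arms sitting gauche, with room for a hydrogen bond from one amide hydrogen to the other carbonyl oxygen, a contact that probably stabilised the starting chair. If the crest flattened the part of the ring holding the C7-C1 bond, the forecaster reasoned, that contact would stretch and the barrier would rise slightly, while the end state could recover a gauche-like angle and keep most of the contact. The amine on C8 looked to pay a modest penalty from its contacts with ring hydrogens, and the forecaster judged that twisting would release it, lowering the end state and helping the crest a little. The sulfur-bearing ring and the fluorinated ring seemed remote, passengers whose flexible arms could relax and hide some strain. The forecaster therefore settled on a barrier near the parent value and an end state a little below the parent's.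

Now I open the calculation. I follow the ring first. A chair stands at the start and a twist-boat at the end. At the transition state the total pucker of the ring comes to 0.60 Å; it is 0.58 Å in the chair and 0.80 Å in the twist-boat. Then I turn to the energies. Energies are gas-phase electronic energy, counted from the starting minimum. I find a 10.5 kcal/mol barrier on the climb. The barrier comes from one initial conformer. For the barrier the guess came to 10.8 kcal/mol, 0.3 kcal/mol too high. The second minimum sits 5.6 kcal/mol above the first. The guess for end minus start, 5.0 kcal/mol, lay 0.6 kcal/mol too low. I also read a barrier of 4.9 kcal/mol for the way back. I note where the numbers trace back. The potential aims to copy ωB97M-V with def2-TZVPD. A last note on the path. The step stops short of the other chair, which was left out.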